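Bonds to make in `Cl[C:4]([CH:9]=[CH2:6])=[CH2:7].CC[C:5](C)=[S:3]>>CC[C@@:5]1(C)[CH2:7][C:4](Cl)=[CH:9][CH2:6][S:3]1`: C7-C5 and C6-S3, with none broken outright. As drawn, from left to right, this step is a hetero-Diels-Alder reaction of a diene with a thiocarbonyl compound. The diene is a chlorinated chain of four carbons: C7 and C6 are its two methylene ends, C4 carries the chlorine, and C9 carries one hydrogen. Its double bonds are C7-C4 and C9-C6, joined through the single bond C4-C9. The thiocarbonyl compound has S3 double-bonded to C5, and C5 carries one methyl group and one ethyl group. In this step C7-C4, C9-C6 and C5-S3 each drop to a single bond, and C4-C9 rises to a double bond. The product has one new six-membered ring containing sulfur: C5 now bears the methyl group, the ethyl group, S3 and C7, and is a stereocentre; S3 now links C5 and C6; C4 bears the chlorine on the new double bond. At the saddle point the six reacting atoms form a ring, endo with ethyl as the reference group. In the steps of this class two molecules meet at the saddle point; either barrier is a height above the separated molecules; energies, harmonic frequencies and geometries are from B3LYP-D3(BJ)/def2-SVP, gas phase. Zero-point energy is what a molecule's vibrations keep at absolute zero; a barrier takes in its change from starting point to saddle point. This step's barrier: 6.4 kcal/mol in electronic energy, 7.8 kcal/mol with zero-point energy; the correction is +1.4 kcal/mol. A median correction of +1.4 kcal/mol comes from 148 counted steps of the class; the range +0.9 kcal/mol to +1.8 kcal/mol covers four of five; the step told here lies inside that range. A margin of 0.5 kcal/mol around the electronic barrier plus 1.4 kcal/mol took in at least four in five of these steps: keep it for a further step. Applied here the rule yields 7.8 kcal/mol, the calculation 7.8 kcal/mol; that leaves 0.0 kcal/mol, which is inside the margin.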